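`O=C1CC[N+:5](=[CH2:6])[N-:2]1.CO[CH:3]=[CH2:1]`

We have C6-C3 and N2-C1 to form in this step, written out with its labels as `O=C1CC[N+:5](=[CH2:6])[N-:2]1.CO[CH:3]=[CH2:1]>>CO[C@H:3]1[CH2:6][N:5]2CCC(=O)[N:2]2[CH2:1]1`. On the same drawing, C6-N5 drops to a single bond and C3-C1 drops to a single bond. As drawn, from left to right, this step is a 1,3-dipolar cycloaddition of an azomethine imine to an alkene.

Let us read the partners slowly, at the pace of the marker. The first partner, `[CH2:6]=[N+:5]1CCC(=O)[N-:2]1`, carries a five-membered ring with a carbonyl group in it. Inside that ring N5 bears the formal positive charge and N2 the formal negative charge; the two nitrogens are bonded to each other, and N2 is bonded to the carbonyl carbon. Outside the ring, C6 is a methylene end on N5. The second partner is `[CH2:1]=[CH:3]OC`. Its two alkene carbons are C3 and C1: the methoxy group stands on C3, and C1 is a methylene end.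

Now the drawn product, `CO[C@H:3]1[CH2:6][N:5]2CCC(=O)[N:2]2[CH2:1]1`. Here C3 is bonded to C6, C1 is bonded to N2, and the methoxy group still stands on C3, which is now a stereocentre. The new ring is made of C6, C3, C1, N2 and N5, and it shares N2 and N5 with the old ring. We count the drawn charges too: the plus on N5 and the minus on N2 are gone, and both nitrogens are neutral.

What we want from here is the height of the climb and the place of its top. We need our terms for that. Here the level is B3LYP-D3(BJ)/def2-SVP in the gas phase, energies are told in electronic energy and a barrier is measured from the complex of the two partners, save where something else is named. For the bonds, charges are IAO charges and bond orders are Wiberg bond orders in the IAO basis. The path runs in one stage.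

Now we look at the pairs C6 and C3, N2 and C1: at 1% of the stretch of the path in which the bonds change, the electronic energy at B3LYP-D3(BJ)/def2-SVP in the gas phase is 9.4 kcal/mol above the complex of the two partners, with C6-C3 at 2.75 Å (bond order 0.05), N2-C1 at 2.66 Å (0.05).

Where does the transition state lie? The transition state lies at 46% of the stretch of the path in which the bonds change. How far have the bond changes come there? Judged by how far the bond changes have come at the transition state, 36% on average (under 40% early, over 60% late), the transition state is early; the per cent of the stretch says where it lies on the way, which is another measure. How high is the climb? The calculation gives a barrier of 19.2 kcal/mol at B3LYP-D3(BJ)/def2-SVP in the gas phase, in electronic energy, above the complex of the two partners. Beside it stands a barrier of 21.9 kcal/mol at ωB97M-V/def2-TZVP//B3LYP-D3(BJ)/def2-SVP in the gas phase, in electronic energy, above the complex of the two partners. The transition state on this path has the endo shape.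

We return to C6 and C3, and to N2 and C1: at 98% of the stretch of the path in which the bonds change, the electronic energy at B3LYP-D3(BJ)/def2-SVP in the gas phase is 16.5 kcal/mol below the complex of the two partners, with C6-C3 at 1.56 Å (bond order 0.95), N2-C1 at 1.62 Å (0.90). From the point at 98% of that stretch the energy has 14.2 kcal/mol yet to fall to the minimum at the product end of the path. For the step as a whole, the calculation arrives at a reaction energy of -30.7 kcal/mol at B3LYP-D3(BJ)/def2-SVP in the gas phase, in electronic energy, between the minima at the two ends of the path.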